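`Clc1ccccc1[C@H:2]1[CH:8]=[CH:9][CH2:5]1>>Clc1ccccc1/[CH:2]=[CH:8]/[CH:9]=[CH2:5]`

`c1ccc(C[C@H:2]2[CH:8]=[CH:9][CH2:5]2)cc1>>c1ccc(C/[CH:2]=[CH:8]/[CH:9]=[CH2:5])cc1`

One class holds both reactions shown: taken from left to right as drawn, either one is an electrocyclic ring opening of a cyclobutene.

What the two reactions share is the reacting core: C2, C8, C9 and C5 are the same four carbons in each. On each left-hand side, C2 is singly bonded to C8 and to C5, C8-C9 is the ring double bond, and C9 is singly bonded to C5, a methylene carbon. On each right-hand side stands an open chain that runs from C2 through C8 and C9 to a terminal methylene at C5. C2-C5 breaks, so the ring is gone. C2-C8 rises to a double bond, C9-C5 rises to a double bond, and C8-C9 drops to a single bond.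

The one group that is changed is the substituent on C2. In the 2-chlorophenyl member, a benzene ring is attached directly to C2 through one ring carbon, and the chlorine stands on the neighbouring ring carbon. In the benzyl member, a methylene carbon is attached to C2, and an unsubstituted phenyl ring is attached to that methylene. On each right-hand side the group is still attached to C2, now a doubly bonded carbon at the end of the chain opposite C5.

The level B3LYP-D3(BJ)/def2-SVP and the gas phase are common to the four reaction energies; the four numbers rest on the structures optimised at B3LYP-D3(BJ)/def2-SVP, on which the harmonic frequencies are computed at the same level; one definition serves both members: right-hand side less left-hand side, taken between the reactant and the product, each at its lowest located minimum; lower means further towards the negative; at 1.0 kcal/mol or less apart, two reaction energies are too close to call; the conditions behind a free energy are an ideal gas at 1 atm for each molecule, and 298.15 K. The reaction energies in electronic energy are -15.8 kcal/mol (the 2-chlorophenyl member) and -12.9 kcal/mol (the benzyl member): a difference of 2.9 kcal/mol, and the 2-chlorophenyl member lies lower. In free energy, -17.4 kcal/mol is computed as the reaction energy of the 2-chlorophenyl member, -14.6 kcal/mol as that of the benzyl member; the 2-chlorophenyl member's reaction energy is the lower of the two, by 2.8 kcal/mol. The benzyl member's reaction energy less the 2-chlorophenyl member's equals the energy of an exchange on paper, in which the benzyl member's reaction runs forwards and the 2-chlorophenyl member's backwards. On going from electronic energy to free energy the reaction energy of the 2-chlorophenyl member shifts by -1.6 kcal/mol, the one of the benzyl member by -1.7 kcal/mol; that takes the difference from +2.9 kcal/mol to +2.8 kcal/mol: a change of 0.1 kcal/mol. From 120 reactions of this class 177 pairs were formed and counted: this change of the kind of energy shifts a reaction energy by 1.2 kcal/mol and the difference within a pair by 0.4 kcal/mol, median sizes; in eight pairs out of ten the difference changes by at most 0.7 kcal/mol; ranking is possible in electronic energy for 114 pairs: in free energy the ranking comes out the same in 108, opposite in none, too close to call in 6; this pair was itself counted. Looking ahead to the next pair of this class, no correction is applied: the difference in electronic energy is taken over in free energy, and eight times out of ten that misses by 0.7 kcal/mol or less; in 108 of the 114 ranked pairs the lower member stays the same; single reaction energies are shifted at least twice as much, 1.2 kcal/mol against 0.4 kcal/mol in the median; whether the harmonic treatment is right in itself, these counts do not say. In this pair the difference changes by 0.1 kcal/mol, within the rule's 0.7 kcal/mol; and the 2-chlorophenyl member keeps the lower reaction energy from electronic energy to free energy.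

How often such an estimate holds was counted on some computed cases of the class; for further cases it may hold less often.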